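`C/[CH:8]=[CH:7]\[CH2:2][O:1]/[CH:5]=[CH:4]/c1cccc(Cl)c1`

Start with what sits on the reacting atoms. C4 carries a chlorophenyl ring and is double-bonded to C5, and C5 is joined to O1. C8 carries a methyl group and is double-bonded to C7, and C7 is joined to C2, the methylene group on the other side of O1. The step as drawn is `C/[CH:8]=[CH:7]\[CH2:2][O:1]/[CH:5]=[CH:4]/c1cccc(Cl)c1>>C[C@H:8]([CH:7]=[CH2:2])[C@@H:4](c1cccc(Cl)c1)[CH:5]=[O:1]`.

As drawn, from left to right, this step is a Claisen-type [3,3]-sigmatropic rearrangement of an allyl vinyl or allyl aryl ether, sulfide or amine.

C4-C8 forms and O1-C2 breaks. C5-O1 rises to a double bond and C2-C7 rises to a double bond, while C4-C5 and C7-C8 drop to single bonds.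

The forecaster reasoned that this step would pass through one transition state with no intermediate, so the path should run in one stage. It argued that the aryl ring on C4 and the oxygen at the other end would let the bond-breaking run ahead of the bond-forming. The forecaster thought that the methyl group on C8 would resist the making of C4-C8 a bit. It concluded that O1-C2 would change before C4-C8. The forecaster reasoned that trading a carbon-carbon double bond and a weak carbon-oxygen single bond for a carbon-oxygen double bond and a new carbon-carbon single bond would release a lot of energy, so the transition state should lie early. The forecaster thought that the aryl ring on the vinyl end would lower the barrier a little.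

Now the path, from the reactant end. For what comes next, energies are given in electronic energy at B3LYP-D3(BJ)/def2-SVP in the gas phase and a barrier is counted from the minimum at the reactant end of the path, unless something else is named. Also, charges are IAO charges and bond orders are Wiberg bond orders in the IAO basis.

The pair to watch is C4-C8 and O1-C2. 3% of the way along the stretch of the path in which the bonds change, the electronic energy at B3LYP-D3(BJ)/def2-SVP in the gas phase lies 12.1 kcal/mol above the minimum at the reactant end of the path; C4-C8 measures 2.74 Å (bond order 0.04), O1-C2 measures 1.53 Å (0.84).

Where does the transition state lie? The transition state lies at 39% of the stretch of the path in which the bonds change. The blind forecast that the transition state would be early does not hold: judged by how far the bond changes have come at the transition state, 44% on average (under 40% early, over 60% late), the transition state is central; the per cent of the stretch says where it lies on the way, which is another measure.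

How high is the barrier? The calculation gives a 30.2 kcal/mol barrier in electronic energy above the minimum at the reactant end of the path at ωB97M-V/def2-TZVP//B3LYP-D3(BJ)/def2-SVP in the gas phase. Along the path itself the figure is a 24.2 kcal/mol barrier in electronic energy above the minimum at the reactant end of the path at B3LYP-D3(BJ)/def2-SVP in the gas phase. The blind forecast of 28.0 kcal/mol for the barrier in electronic energy above the minimum at the reactant end of the path at B3LYP-D3(BJ)/def2-SVP in the gas phase was 3.8 kcal/mol too high.

Do C4-C8 and O1-C2 change together or one after the other? The blind forecast that O1-C2 would change before C4-C8 along the path holds: along the path O1-C2 changes before C4-C8. O1-C2 has made half of its change by 32% of the stretch of the path in which the bonds change, and C4-C8 has made half of its change by 61% of that stretch.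

On the number of stages, the blind forecast that the path would run in one stage holds: the path has a single stage.

Then back to C4-C8 and O1-C2. 75% of the way along the stretch of the path in which the bonds change, the electronic energy at B3LYP-D3(BJ)/def2-SVP in the gas phase lies 14.5 kcal/mol above the minimum at the reactant end of the path; C4-C8 measures 2.03 Å (bond order 0.63), O1-C2 measures 2.39 Å (0.08).

The point at 75% of that stretch is not the path's end: its energy stands 23.2 kcal/mol above the minimum at the product end of the path. For the whole step the calculation finds a reaction energy that comes to -8.7 kcal/mol in electronic energy between the minima at the two ends of the path at B3LYP-D3(BJ)/def2-SVP in the gas phase.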